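The bonds to be made and broken are read off the drawn reaction, `C/[N:8]=[N+:5](\C)[N-:7]C(=O)C(F)(F)F.COC[CH:4]=[CH2:3]>>COC[C@@H:4]1[N:7](C(=O)C(F)(F)F)[N:5](C)[N:8](C)[CH2:3]1`: N8-C3 and N7-C4 are new on the product side, and no pair of atoms loses its bond altogether. As drawn, from left to right, this step is a 1,3-dipolar cycloaddition of an azimine to an alkene. The azimine `C/[N:8]=[N+:5](\C)[N-:7]C(=O)C(F)(F)F` is an open chain of three nitrogen atoms. N8 and N5 share a double bond, N5 bears the formal positive charge and N7 the formal negative charge. N8 and N5 each carry a methyl group, and N7 carries a trifluoroacetyl group through its carbonyl carbon. The alkene `COC[CH:4]=[CH2:3]` has a double bond between C3 and C4, with C3 a terminal methylene carbon and C4 the carbon that bears the methoxymethyl group. The product `COC[C@@H:4]1[N:7](C(=O)C(F)(F)F)[N:5](C)[N:8](C)[CH2:3]1` is a single neutral molecule. It contains a saturated five-membered ring of three nitrogen atoms and two carbon atoms. N8-C3 joins the methylene end of the alkene to the methyl-bearing terminal nitrogen of the azimine. N7-C4 joins the acylated nitrogen to the substituted alkene carbon. N8-N5 drops to a single bond, and C3-C4 drops to a single bond. N5 and N7 carry no formal charge on the product side. C4 is a stereocentre in the product, and the drawing gives it one configuration. Throughout this class two molecules become one; a single level serves throughout, B3LYP-D3(BJ)/def2-SVP in the gas phase, for geometries and harmonic frequencies too; both reaction energies are differences between the separate, relaxed molecules of the two sides, product side less reactant side. In electronic energy the reaction energy is -51.5 kcal/mol, with zero-point energy -46.6 kcal/mol: this step's correction comes to +4.9 kcal/mol. Zero-point energy is what vibrations hold even at absolute zero; one molecule made from two has more vibrations than the two had together. Over all 22,029 computed steps in which two molecules become one, whatever their class, none larger than 28 non-hydrogen atoms, the median correction is +4.5 kcal/mol, four in five from +3.4 kcal/mol to +5.6 kcal/mol; for a step whose class is not counted, that gives: electronic reaction energy plus 4.5 kcal/mol, margin 1.1 kcal/mol. That count is mostly of cycloadditions, though, and a whole class of any kind can lie outside its margin. Narrowed to this class (232 counted steps) the median correction is +4.6 kcal/mol and four in five fall between +4.2 kcal/mol and +5.1 kcal/mol; this step lies inside that range. With the class known, add 4.6 kcal/mol to a further step's electronic reaction energy to get the one with zero-point energy, with a margin of 0.5 kcal/mol, as far as that range reaches from the median; what the margin covers is the correction's spread, not the error of a reaction energy. On this step the coarser rule gives -47.0 kcal/mol against -46.6 kcal/mol computed: 0.4 kcal/mol apart, inside the coarser rule's margin of 1.1 kcal/mol. Worked with the class's median, -51.5 kcal/mol plus 4.6 kcal/mol comes to -46.9 kcal/mol, 0.3 kcal/mol from the computed -46.6 kcal/mol, inside the class's margin of 0.5 kcal/mol; here the class's rule comes nearer.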